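I start with the bonds to be made and broken in `[CH3:7][OH:3].C/[N:2]=[CH:4]/CC1CCCC1>>[CH2:7]=[O:3].C[NH:2][CH2:4]CC1CCCC1`. H7-C4 forms. H3-N2 forms. H7-C7 breaks. O3-H3 breaks. H7 travels from C7 to C4, and H3 travels from O3 to N2. C7-O3 rises to a double bond, and C4-N2 drops to a single bond. The alcohol `CO` ends as `C=O`, and the imine `C/N=C/CC1CCCC1` ends as the amine `CNCCC1CCCC1`. The five-membered ring on the imine stays as drawn.

The step drawn here, read from left to right, is an uncatalysed transfer of two hydrogens from an alcohol to an imine.

Now I have my questions. How high is the saddle point of this step? What becomes of that height when I change the kind of energy? What does the standard state do to it?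

I fix my convention now: barriers are counted from the separated molecules; unless something else is named they are given in electronic energy, in the gas phase, at ωB97M-V/def2-TZVP//B3LYP-D3(BJ)/def2-SVP. The calculation gives a barrier of 29.9 kcal/mol in electronic energy above the separated molecules at ωB97M-V/def2-TZVP//B3LYP-D3(BJ)/def2-SVP in the gas phase. That is my starting number, and I go on from it one kind of energy at a time. Every number from here on belongs to this same saddle point.

With zero-point energy I have a barrier of 28.7 kcal/mol in electronic energy with zero-point energy above the separated molecules at ωB97M-V/def2-TZVP//B3LYP-D3(BJ)/def2-SVP in the gas phase. For the correction on its own, going from electronic energy to electronic energy with zero-point energy at B3LYP-D3(BJ)/def2-SVP in the gas phase lowers the barrier, counted from the separated molecules, by 1.2 kcal/mol.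

I move on to enthalpy. The saddle point now carries a barrier of 27.6 kcal/mol in enthalpy above the separated molecules at ωB97M-V/def2-TZVP//B3LYP-D3(BJ)/def2-SVP in the gas phase.

Then comes free energy, with every mode harmonic. The computed value is a barrier of 41.0 kcal/mol in free energy (harmonic, 1 atm) above the separated molecules at ωB97M-V/def2-TZVP//B3LYP-D3(BJ)/def2-SVP in the gas phase. Going from electronic energy to free energy (harmonic, 1 atm) at B3LYP-D3(BJ)/def2-SVP in the gas phase raises the barrier, counted from the separated molecules, by 11.1 kcal/mol.

Next I change the treatment of the soft vibrations. The treatment of low modes after Grimme gives each vibration an entropy between that of a harmonic oscillator and that of a free rotor, the softer the vibration the closer to the rotor, while zero-point energy and enthalpy stay harmonic. With that treatment I get a barrier of 41.1 kcal/mol in free energy (low modes after Grimme, 1 atm) above the separated molecules at ωB97M-V/def2-TZVP//B3LYP-D3(BJ)/def2-SVP in the gas phase.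

The standard state is my final switch. With harmonic modes I reach a barrier of 39.1 kcal/mol in free energy (harmonic, 1 M) above the separated molecules at ωB97M-V/def2-TZVP//B3LYP-D3(BJ)/def2-SVP in the gas phase. With the low modes after Grimme I reach a barrier of 39.2 kcal/mol in free energy (low modes after Grimme, 1 M) above the separated molecules at ωB97M-V/def2-TZVP//B3LYP-D3(BJ)/def2-SVP in the gas phase.

That finishes the climb. Now I turn to where the step leads.

The step has a reaction energy of 8.3 kcal/mol in electronic energy between the minima at the two ends of the path at ωB97M-V/def2-TZVP//B3LYP-D3(BJ)/def2-SVP in the gas phase.

The geometry level gives a reaction energy of 8.8 kcal/mol in electronic energy between the minima at the two ends of the path at B3LYP-D3(BJ)/def2-SVP in the gas phase.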